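The forecaster thought of an acetyl group passing from one oxygen to the other in `C[C:9](=O)[O:2]/[C:5](C)=[CH:8]\[C:3](c1cccc(Cl)c1)=[O:1]>>C[C:9](=O)[O:1]/[C:3](c1cccc(Cl)c1)=[CH:8]\[C:5](C)=[O:2]`.

The step drawn here, read from left to right, is a 1,5-shift of an acyl group between the two oxygens of an enol ester of a 1,3-dicarbonyl compound.

Read the left side. C9 is the acetyl carbon, and it is bonded to O2. O2 is bonded to C5, which bears a methyl group and a double bond to C8. C8 is joined to C3, which bears the chloroaryl ring and the carbonyl oxygen O1. On the right side C9 is bonded to O1, and O2 is a carbonyl oxygen on C5. So O1-C9 forms and O2-C9 breaks. C3-C8 rises to a double bond and C5-O2 rises to a double bond, while O1-C3 drops to a single bond and C8-C5 drops to a single bond.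

Three things cannot be read off these drawings: how high the barrier is, how long the two bonds at C9 are at the transition state, and where along the path that transition state stands.

The forecaster pictured a cyclic arrangement with C9 tetrahedral and partly bonded to both oxygens. It reasoned that the two halves were so alike that the transition state should be nearly symmetric. It judged that position central. It expected the two distances at C9 to lie close to each other. It argued that the chloroaryl group should slightly favour the product, and that O1-C9 should therefore be a little longer than O2-C9. It reasoned that a shift of this kind without a catalyst would have to distort a carbonyl toward a tetrahedral geometry. It thought that the conjugation of the enone would be partly interrupted as well. It concluded that these two costs would set the barrier.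

Now each question in turn, starting with the energy. What convention does a comparison of energies need?

Unless something else is named, an energy here is an electronic energy at ωB97M-V/def2-TZVP on geometries from B3LYP-D3(BJ)/def2-SVP in the gas phase, and a barrier is counted from the reactant at its lowest located minimum.

Do the two sides differ at all? The comparison comes to a reaction energy of 0.3 kcal/mol in electronic energy between the separate, relaxed molecules of the two sides at ωB97M-V/def2-TZVP//B3LYP-D3(BJ)/def2-SVP in the gas phase. And the climb itself? It comes out as a barrier of 13.7 kcal/mol in electronic energy above the reactant at its lowest located minimum at ωB97M-V/def2-TZVP//B3LYP-D3(BJ)/def2-SVP in the gas phase. The blind forecast of 27.0 kcal/mol for the barrier in electronic energy above the reactant at its lowest located minimum at ωB97M-V/def2-TZVP//B3LYP-D3(BJ)/def2-SVP in the gas phase came out 13.3 kcal/mol too high.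

Does the path pause anywhere on the way over? The path has a single stage.

What, then, are the distances at C9? One anchor for the forming bond is O1-C9 at 1.39 Å at the product end of the path. The optimised structure has O1-C9 at 1.74 Å at the transition state. The forecast of 1.95 Å for O1-C9 came out 0.21 Å too long. One anchor for the breaking bond is O2-C9 at 1.39 Å at the reactant end of the path. Beside it stands O2-C9 at 1.75 Å at the transition state. The forecast of 1.87 Å for O2-C9 came out 0.12 Å too long, which counts as a hit. How do the two compare? O1-C9 at the transition state, 1.74 Å, and O2-C9, 1.75 Å, are about the same.

A distance is only a distance, so how much of each bond remains at that point? By bond order is meant the Wiberg bond order in the IAO basis, by charge the IAO charge, at B3LYP-D3(BJ)/def2-SVP. The transition state carries a bond order of 0.47 for O1-C9 at the transition state and a bond order of 0.47 for O2-C9. What of the chain between the oxygens? Its carbon-carbon bonds show a bond order of 1.34 for C3-C8 and a bond order of 1.35 for C8-C5. Its carbon-oxygen bonds show a bond order of 1.40 for C5-O2 and a bond order of 1.37 for O1-C3.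

Does charge shift on the atoms at the centre of the event? For O1 the calculation sets a charge of -0.44 e on O1 at the reactant end of the path beside a charge of -0.40 e on O1 at the transition state. O2 shows a charge of -0.33 e on O2 at the reactant end of the path beside a charge of -0.39 e on O2 at the transition state. C9 shows a charge of 0.54 e on C9 at the reactant end of the path beside a charge of 0.55 e on C9 at the transition state.

One question remains: where on the path does the transition state stand? How the two bonds at C9 relate along the way needs asking as well. Along the path O2-C9 and O1-C9 change together, with a synchronicity of 0.96 at the transition state. O1-C9 has covered 49% of the way to its product bond order at the transition state, and O2-C9 has covered 52% of the way to its product bond order. The two forming and breaking bonds have made 50% of their change in bond order on average. The blind forecast that the transition state would be central holds: this is a central transition state.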